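`COC(=O)c1ccc([S@:3]([CH2:4][CH:9]=[CH2:8])=[O:7])cc1>>COC(=O)c1ccc([S:3][O:7][CH2:8][CH:9]=[CH2:4])cc1`

`C1CC([S@:3]([CH2:4][CH:9]=[CH2:8])=[O:7])C1>>C1CC([S:3][O:7][CH2:8][CH:9]=[CH2:4])C1`

Read from left to right, both reactions drawn here are of one class: each is a [2,3]-sigmatropic rearrangement of an allylic sulfoxide or selenoxide (the Mislow-Evans type).

The one change between the two structures is the group on S3. In the 4-(methoxycarbonyl)phenyl member that group is a benzene ring bonded to S3 through one ring carbon, with an ester group at the ring position para to that carbon. In the cyclobutyl member it is a saturated ring of four carbons, bonded to S3 through one of them. Each reactant is a sulfoxide: S3 carries that group, the oxygen O7 by a double bond, and an allyl chain of C4, C9 and C8, where C4 is the methylene bonded to sulfur and C8 the terminal alkene carbon.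

Both reactions share their bond changes. The C8-O7 bond forms and the C4-S3 bond breaks. C9-C4 rises to a double bond, C8-C9 drops to a single bond, and S3-O7 drops to a single bond. At the transition state the reacting atoms S3, O7, C8, C9 and C4 form a ring of five atoms. The varied group is bonded directly to S3, a reacting atom that gives up a bond, and every atom of the group lies outside that ring. In each product S3 still carries the group and is singly bonded to O7, O7 is bonded to C8, and C9 and C4 make up the terminal alkene.

Each structure is the one optimised in the gas phase, with the solvent model added by a single-point calculation; at 1.0 kcal/mol or less a gap counts as too close to call; a barrier means, for both members, the height above the reactant at its lowest located minimum; electronic energy and the level B3LYP-D3(BJ)/def2-SVP apply to every barrier here. The 4-(methoxycarbonyl)phenyl member comes to a barrier of 10.9 kcal/mol in the gas phase, the cyclobutyl member to one of 14.6 kcal/mol; the 4-(methoxycarbonyl)phenyl member's is the lower by 3.7 kcal/mol. In a conductor-like polarizable continuum model of toluene one finds a barrier of 12.3 kcal/mol for the 4-(methoxycarbonyl)phenyl member and of 16.2 kcal/mol for the cyclobutyl member; the 4-(methoxycarbonyl)phenyl member's is the lower by 3.9 kcal/mol. Going from the gas phase to the conductor-like model of toluene, the barrier of the 4-(methoxycarbonyl)phenyl member moves by +1.4 kcal/mol, that of the cyclobutyl member by +1.6 kcal/mol; the gap, the cyclobutyl member's barrier less the 4-(methoxycarbonyl)phenyl member's, goes from +3.7 kcal/mol to +3.9 kcal/mol: a move of 0.2 kcal/mol. Among 156 counted pairs that 125 reactions of the class form, a single barrier moves by a median of 1.5 kcal/mol, the gap of a pair by a median of 0.2 kcal/mol, signs left aside; eight of ten gaps stay within 0.6 kcal/mol; of the 86 pairs whose gap is called in the gas phase, the order in the conductor-like model of toluene is the same in 77, the reverse in none and too close to call in 9; this pair is among those counted. Should a further pair of this class come up, the gap in the conductor-like model of toluene is usually found within 0.6 kcal/mol of the gap in the gas phase; the barriers themselves move at least twice as far: 1.5 kcal/mol in the median against 0.2 kcal/mol; what is counted is what the change of medium does to a pair's gap, not the error of the continuum model. Worked on this pair: a move of 0.2 kcal/mol, within the allowance of 0.6 kcal/mol; the order of the two holds, with the 4-(methoxycarbonyl)phenyl member the lower in the gas phase as in the conductor-like model of toluene.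

How often such an estimate holds was counted on some computed cases of the class; for further cases it may hold less often.

The gas-phase barriers are better taken from ωB97M-V/def2-TZVP, which on the same geometries gives 23.9 kcal/mol for the 4-(methoxycarbonyl)phenyl member and 27.8 kcal/mol for the cyclobutyl member.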